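`C=C/[CH:4]=[N+:6](/C)[CH2-:1].COC[CH:8]=[CH2:9]`

The bonds to be made are C4-C8 and C1-C9, and the drawing that demands them is `C=C/[CH:4]=[N+:6](/C)[CH2-:1].COC[CH:8]=[CH2:9]>>C=C[C@H:4]1[N:6](C)[CH2:1][CH2:9][C@H:8]1COC`. Take nothing from that drawing beyond what it shows. It marks no bond as broken, and C4-N6 and C8-C9 each drop to a single bond. The step drawn here, read from left to right, is a 1,3-dipolar cycloaddition of an azomethine ylide to an alkene.

Go through the atoms one at a time. In the azomethine ylide `C=C/[CH:4]=[N+:6](\[CH2-:1])C`, C1 is a methylene end with a formal negative charge, joined to N6. N6 bears a formal positive charge and a methyl group, and it is doubly bonded to C4. C4 carries a vinyl group. In the alkene `[CH2:9]=[CH:8]COC`, C9 is the terminal methylene and C8 bears the methoxymethyl group. C1 ends up tied to C9 and C4 to C8, each new bond joining a carbon of one partner to a carbon of the other. The product `C=C[C@@H:4]1[C@H:8](COC)[CH2:9][CH2:1][N:6]1C` holds a five-membered ring with one nitrogen. Walk round that ring by its atoms: C4, N6, C1, C9, C8, and back to C4. In the product drawing, N6 and C1 carry no formal charge. The vinyl and methoxymethyl groups stand on neighbouring ring carbons. The transition state in this calculation is the exo one.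

What the drawing leaves open is the place of the transition state and the height of the barrier. A claim on how far a bond has changed needs a definition: the charges are IAO charges and the bond orders are of Wiberg's kind, in the IAO basis. Where does the transition state lie? The transition state lies at 32% of the stretch of the path in which the bonds change. And the two forming bonds there, how far have they come? At the transition state the two forming bonds stand, on average, at 26% of their change in bond order; under 40% counts as early and over 60% as late, so it is early; the per cent of the stretch measures something else, the place on the way.

A sceptic wants the terms of any energy stated: unless something else is named, barriers are counted from the complex of the two partners and given in electronic energy, in the gas phase, at B3LYP-D3(BJ)/def2-SVP. How high, then, is the barrier? The calculation finds a 4.3 kcal/mol barrier at B3LYP-D3(BJ)/def2-SVP in the gas phase, in electronic energy, above the complex of the two partners. A second calculation on the same step returns a 6.2 kcal/mol barrier at ωB97M-V/def2-TZVP//B3LYP-D3(BJ)/def2-SVP in the gas phase, in electronic energy, above the complex of the two partners. The path runs in one stage.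

What do C4-C8 and C1-C9 measure past the transition state? Once 49% of the stretch of the path in which the bonds change lies behind, the electronic energy at B3LYP-D3(BJ)/def2-SVP in the gas phase has come to 0.3 kcal/mol below the complex of the two partners; C4-C8 measures 2.53 Å (bond order 0.39), C1-C9 measures 1.95 Å (0.65).

How close do C4 and C8 come, and C1 and C9, further along? Once 97% of that stretch lies behind, the energy has come to -41.2 kcal/mol; C4-C8 measures 1.78 Å (bond order 0.86), C1-C9 measures 1.55 Å (0.98).

The point at 97% of that stretch is not the path's end: its energy stands 10.3 kcal/mol above the minimum at the product end of the path. The step as a whole has a -51.5 kcal/mol reaction energy at B3LYP-D3(BJ)/def2-SVP in the gas phase, in electronic energy, between the minima at the two ends of the path. For steps of this kind the more reliable ωB97M-V/def2-TZVP puts the reaction energy about 9 kcal/mol lower than B3LYP-D3(BJ)/def2-SVP does, which would make it about -60 kcal/mol for this step.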